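The pair under discussion consists of `C[C:13](=[N:8]/N)/[C:9](C)=[CH:6]/O>>C[C:13]1=[C:9](C)[C@@H:6](O)[N:8]1N`, the first reaction, and `C1[C@H:1]([CH3:14])[C@@H:2]1[C:5]#[N:7]>>C([CH:1]=[CH2:14])[CH:2]=[C:5]=[NH:7]`, the second reaction. They share no molecule and no atom label, and each is taken on its own terms and then set next to the other. What is said below concerns these two computed paths alone and is no statement about relatives of either molecule.

The first reaction starts from `C[C:13](=[N:8]/N)/[C:9](C)=[CH:6]/O`, an open chain whose four reacting atoms belong to two functional groups placed end to end. At one end stands a hydrazone: C13 bears a methyl group and is doubly bonded to N8, and N8 in turn bears an amino group. At the other end stands an enol: C9 bears the other methyl group and is doubly bonded to C6, which carries one hydrogen and a hydroxyl group. C13 and C9 are joined by a single bond, so the two double bonds are conjugated and the chain reads N8, C13, C9, C6. What the drawing asks for is a closure between the two termini of this chain. C6-N8 forms, the one new bond of the step, and nothing is cut. The three bonds along the chain change their order as drawn: C13-N8 drops to a single bond, C13-C9 rises to a double bond, and C9-C6 drops to a single bond. The product `C[C:13]1=[C:9](C)[C@@H:6](O)[N:8]1N` is a four-membered ring made of one nitrogen and three carbons. Within it the two methyl groups are attached to the carbons of the ring's double bond, N8 keeps its amino group outside the ring, and C6 has turned into a saturated stereocentre that still carries its hydroxyl group and its hydrogen. At the saddle point the reacting atoms form a ring of four: N8, C13, C9 and C6. Every hydrogen of the molecule stays on the atom that held it at the start: six on the two methyl groups, two on the amino group, one on oxygen and one on C6.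

The level is ωB97M-V/def2-TZVP on geometries from B3LYP-D3(BJ)/def2-SVP in the gas phase throughout; each barrier is counted from the minimum at the reactant end of the path. Zero-point and thermal terms come from a frequency calculation at B3LYP-D3(BJ)/def2-SVP, at 298.15 K. The first reaction's barrier in kcal/mol: electronic energy 52.1; with zero-point energy 50.5; enthalpy 50.5; free energy (harmonic, 1 atm) 50.8; free energy (low modes after Grimme, 1 M) 50.6.

The second reaction starts from `C1[C@H:1]([CH3:14])[C@@H:2]1[C:5]#[N:7]`, a cyclopropane with two substituents on neighbouring ring carbons. C1 bears a methyl group, whose carbon is C14 and one of whose hydrogens is H14; C2 bears a cyano group, in which C5 is triply bonded to N7. The third ring atom is an unlabelled methylene group, joined to C1 and to C2, and it keeps both of these bonds throughout. Here two bonds break and one forms. C14-H14 breaks and N7-H14 forms, which carries the hydrogen from the methyl carbon to the cyano nitrogen; C1-C2 breaks, which opens the three-membered ring. The remaining changes are changes of order: C14-C1 rises to a double bond, C2-C5 rises to a double bond, and C5-N7 drops from a triple to a double bond. The reacting atoms form a ring of six at the saddle point: H14, C14, C1, C2, C5 and N7. The product `C([CH:1]=[CH2:14])[CH:2]=[C:5]=[NH:7]` is an open chain. On one side of the old methylene group there is now a vinyl group, made of C1 and C14; on the other there is a cumulated unit in which C2, C5 and N7 are linked through two double bonds, with H14 on the nitrogen. The ring, the methyl group and the cyano group of the starting molecule are all gone at the end. Seven bonds to hydrogen stand in the starting molecule: three in the methyl group, two in the methylene group, and one each on C1 and C2.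

For the second reaction, in kcal/mol: 55.5 in electronic energy, 51.7 with zero-point energy, 51.2 as an enthalpy, 52.5 as a free energy (harmonic, 1 atm), 52.5 as a free energy (low modes after Grimme, 1 M). A move of the standard state from 1 atm to 1 M changes neither free-energy barrier: one species goes in and one saddle point comes out in each reaction. Apart from the standard state, the last step moves the first reaction's barrier by about -0.3 and the second's by about 0.0 kcal/mol: the low modes' treatment after Grimme.

Set side by side, the drawings have several things in common. Each reaction moves its bonds around a cycle of reacting atoms that includes one nitrogen, each makes one new bond to that nitrogen, and each takes a carbon-nitrogen multiple bond down by one as drawn. The drawings also show many contrasts. The first reaction closes a ring and the second opens one; the first has four atoms in its cycle of reacting atoms and the second six; the first molecule carries an oxygen and two nitrogens, the second a single nitrogen; the first cuts nothing outright, whereas the second cuts a carbon-carbon and a carbon-hydrogen bond. Among these contrasts, the one taken up next concerns the atoms at the reacting bonds: in the second reaction a hydrogen is among the atoms whose bonds form or break, in the first reaction none is; both start from one molecule and end as one.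

For the ring closure and the hydrogen shift with ring opening, adding zero-point energy moves the second reaction's barrier by -3.8 and the first reaction's by -1.6 kcal/mol: the second reaction's step is the lower by 2.2 kcal/mol. Where the bonds to hydrogen are counted off the two drawings, the first reaction has ten modes above 2,500 cm-1 in the reactant and ten at the saddle point; the second has seven and six; in both the first count equals the number of bonds to hydrogen atoms; in the second reaction one bond to hydrogen breaks, C14-H14, and one such mode is missing at the saddle point; in the first reaction none breaks and none is missing. Sorting each molecule's motions into the stretches of bonds to hydrogen and the rest, the calculation finds that the first reaction's zero-point step has -0.3 from the modes above 2,500 cm-1 and -1.3 kcal/mol from all other modes together, the second's -4.4 and +0.6 kcal/mol: the part of the modes above 2,500 cm-1 is the lower in the second reaction, by 4.1 kcal/mol. Here, with a ring closure beside a hydrogen shift, as in 79 of 100 pairs of this kind, the reaction with a hydrogen among the atoms whose bonds form or break has the lower zero-point step. In the second reaction the bond to hydrogen that is being broken has lost its stiff stretch at the saddle point: that motion has become the way over the barrier; half a quantum of a stretch near 3,000 cm-1, some 4 kcal/mol, is no longer there to be paid. For the closure of the hydrazone nitrogen onto the enol carbon, -1.6 kcal/mol is the first reaction's zero-point step; the 2,894 reactions from one molecule with no hydrogen among the atoms whose bonds form or break, whose changing bonds close a ring of four, have a median of -1.9, with the first tenth at -3.3 and the last at -0.8 kcal/mol: it lies between the two tenths. In the shift of the methyl hydrogen to the cyano nitrogen, -3.8 kcal/mol is the second reaction's zero-point step; the 624 reactions from one molecule, where a hydrogen goes from carbon to nitrogen, have a median of -3.9, with the first tenth at -4.9 and the last at -3.1 kcal/mol: it lies between the two tenths. With ring closure and ring opening placed next to each other once again, in electronic energy the second reaction's barrier is the higher by 3.4 kcal/mol, in free energy (low modes after Grimme, 1 M) by 1.9 kcal/mol: the gap has shrunk by 1.5 kcal/mol.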